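`[Pd:3](<-[C:2]1N(C(C)C)C=CN1C(C)C)([C@H:1]([CH2:6]c1cccc2c1NC(/C(C2=O)=N\Nc1ccccc1Cl)=O)C(=O)OC)[Br:4]`

A: The organic partner is a methyl ester whose carbon C1 is bound to Pd3, and the next carbon along, C6, carries a benzene ring fused to a second ring that holds an amide, a ketone and a chlorophenyl hydrazone.

B: The step reads `[Pd:3](<-[C:2]1N(C(C)C)C=CN1C(C)C)([C@H:1]([CH2:6]c1cccc2c1NC(/C(C2=O)=N\Nc1ccccc1Cl)=O)C(=O)OC)[Br:4]>>[PdH:3]<-1(<-[CH:1](=[CH:6]1c1c2c(C(/C(=N/Nc3c(Cl)cccc3)C(=O)N2)=O)ccc1)C(=O)OC)([Br:4])<-[C:2]1N(C=CN1C(C)C)C(C)C`.

A: The change drawn is a beta-hydride elimination at palladium.

B: At the start Pd3 bears a diisopropyl imidazolylidene carbene and bromide. At the start H6 and C6 are held by Pd3 in an agostic contact that is not drawn.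

A: As drawn, Pd3-H6 forms, and C6-H6 breaks; C6 joins Pd3 as part of the bound alkene.

B: The origin of structures and energies is OrbMol v2, which is a neural network potential.

A: The forecaster saw a note on the starting form, the drawing and the kind of step, and no number. It reasoned that Pd3 already held H6 and C6 in the site opposite bromide, with C1 opposite the carbene, so no ligand had to leave, no rotation was needed, and H6 only had to slide from C6 onto the metal, ending opposite the weak donor bromide. It judged the carbene a strong donor that made Pd3 electron-rich enough to push into the carbon-hydrogen antibonding orbital, while the isopropyl groups added only modest crowding. It took the ester on C1 to make the forming alkene a good acceptor for back-donation, and the aryl on C6 to weaken the benzylic C6-H6 bond. Yet it held that the neutral agostic form was fairly strongly bound and that the ester-bearing alkyl gripped the metal firmly, so the barrier would not vanish. It settled on a small barrier and a fairly late saddle, with Pd3-H6 nearly formed and C6-H6 well stretched.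

B: OrbMol v2 imitates ωB97M-V/def2-TZVPD, and a small network trained at this level on like steps corrected its electronic energies.

A: The electronic energies hold no zero-point energy, while a hydrogen moves in this step.

B: Counting starts at the first minimum, in gas-phase electronic energy.

A: The path passes through a saddle point 2.7 kcal/mol above the start.

B: The path began from a single initial conformer.

A: The guess for the barrier, 5.5 kcal/mol, proved 2.8 kcal/mol too high.

B: The end lies at -0.8 kcal/mol against the start, which counts as level. One barrier of the step, forward or back, is near the error of the method.

A: What does the carbon-hydrogen bond do?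

B: C6-H6 is 1.20 Å in the first minimum and 1.69 Å at the transition state. The forecast of 1.50 Å for C6-H6 in the transition state was 0.19 Å too short.

A: And the new bond on the metal?

B: Pd3-H6 is 1.57 Å at the transition state and 1.54 Å in the second minimum. For Pd3-H6 at the transition state the forecast stood at 1.60 Å, 0.03 Å too long.

A: What happens along the carbon frame?

B: In the first minimum C1-C6 is 1.50 Å, at the transition state 1.41 Å, in the second minimum 1.37 Å. Pd3-C6 passes from 2.31 Å in the first minimum to 2.23 Å at the transition state. Pd3-C1 stands at 2.13 Å at the saddle, against 2.04 Å in the first minimum and 2.23 Å in the second minimum.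

A: Which distances to the other ligands move?

B: In the first minimum Pd3-C2 is 2.09 Å, at the saddle point 2.05 Å, in the second minimum 2.00 Å. Pd3-Br4 is 2.48 Å at the saddle, against 2.43 Å in the first minimum and 2.53 Å in the second minimum.

A: Where does H6 finish?

B: At the transition state the angle C2-Pd3-H6 is 92°, in the second minimum 81°. At the start C1 stands across Pd3 from C2, at the end the former H6 from Br4, and no rearranged form was examined.

A: What geometry does the alkene take?

B: At the end the two groups on the bound alkene stand on one side of the double bond.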